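`FC[CH:2]=[O+:9][BH3-:4]`

On C2, the formyl carbon of the starting molecule `FC[CH:2]=[O+:9][BH3-:4]`, sit one hydrogen and a methylene group that carries a fluorine. This molecule is fluoroacetaldehyde with borane bound at its oxygen. C2 is double-bonded to O9, which bears the formal plus charge. O9 is joined to B4, which bears the formal minus charge and three hydrogens, one of them named H4. B4 carries no other group besides these hydrogens and O9. In this step H4 moves from B4 to C2, two atoms that are both bonded to O9: the B4-H4 bond breaks, the H4-C2 bond forms, and C2-O9 drops to a single bond. The product `FC[CH2:2][O:9][BH2:4]` is a fluoroethoxy group on boron: C2 now bears two hydrogens, B4 is left with two hydrogens, and neither O9 nor B4 carries a formal charge.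

The numbers of 44 reactions of our own computing, each, as drawn, a hydride shift from boron to carbon in the Lewis adduct of a borane and a carbonyl compound, stand together on a card (a summary in numbers, counted over reactions of one class) of this reaction's class; all of them start from the adduct of an aldehyde whose formyl group stands on a CH2 group, and borane or dimethylborane, and have their barrier counted from that adduct, not from the free reactants. At ωB97M-V/def2-TZVP//B3LYP-D3(BJ)/def2-SVP in the gas phase, all energies are electronic; a barrier counts from the minimum at the reactant end of the path. On the card the middle eight tenths of the barriers run from 9.7 kcal/mol to 14.0 kcal/mol, around a median of 12.6 kcal/mol. The card checks itself: one member is left out and estimated by the median of the rest, and so each in turn; the mean miss is 1.6 kcal/mol, and for 73% of the members the estimate comes within two kcal/mol. The other members' median gives this reaction 12.5 kcal/mol. For this reaction the calculation gives a barrier of 12.6 kcal/mol. The range of eight in ten of the card's barriers has this one inside it. By 0.1 kcal/mol the estimate is too low: a miss smaller than the card's mean error, 1.6 kcal/mol. At the saddle point, for H4-C2 the card's middle eight tenths run from 1.92 Å to 2.12 Å, the card's estimate is 2.03 Å, the calculated length 2.09 Å; for B4-H4 the card's middle eight tenths run from 1.24 Å to 1.26 Å, the card's estimate is 1.25 Å, the calculated length 1.24 Å.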